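Looking at `O=c1o[cH:3][cH:7][c:6](-c2ccccc2)[cH:8]1.CO[C:4]#[CH:5]>>CO[C:4]1=[CH:5][C@@H:8]2C(=O)O[C@H:3]1[CH:7]=[C:6]2c1ccccc1`, which bonds have to be made and broken, and how high is the barrier of this step?

As drawn, from left to right, this step is a Diels-Alder reaction of a 2-pyrone with an alkyne. Two bonds have to be made, C8-C5 and C3-C4. No bond breaks outright; four bonds change their order.

Start with the pyrone, a six-membered ring of five carbons and one oxygen. The ring oxygen is bonded to C3 and to the carbonyl carbon, and the carbonyl carbon is bonded to C8. The remaining ring atoms form the chain C3, C7, C6, C8, with double bonds drawn between C3 and C7 and between C6 and C8. C3, C7 and C8 each carry a hydrogen, and C6 carries the phenyl group.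

The alkyne is a small molecule. C4 carries a methoxy group through its oxygen, C5 carries a hydrogen, and C5-C4 is the triple bond.

The two ends of the pyrone chain bond to the two ends of the alkyne: C8 to the hydrogen-bearing C5, and C3 to the methoxy-bearing C4. In the same step, C7-C3 drops to a single bond, C8-C6 drops to a single bond, C6-C7 rises to a double bond, and C5-C4 drops to a double bond.

What is new in the product is a six-membered carbon ring made of C3, C4, C5, C8, C6 and C7. The ester link of the old pyrone remains as a bridge between C3 and C8, which makes the product bicyclic.

On geometries from B3LYP-D3(BJ)/def2-SVP throughout: electronic energies in the gas phase, with barriers from the separated molecules. This step's barrier is 17.9 kcal/mol at B3LYP-D3(BJ)/def2-SVP and 21.8 kcal/mol at ωB97M-V/def2-TZVP: it moves by +3.9 kcal/mol. For that change the class's median is +4.7 kcal/mol over 163 steps computed alike; eight of ten lie between +4.0 kcal/mol and +7.1 kcal/mol; this step lies under the lower end of that span. Add the class's median to a barrier at B3LYP-D3(BJ)/def2-SVP: in eight of ten or more of these steps the sum lay within 2.4 kcal/mol of the barrier at ωB97M-V/def2-TZVP; on a next step of the class allow for as much. For this step too the sum came within the allowance: 22.6 kcal/mol, 0.8 kcal/mol from its barrier at ωB97M-V/def2-TZVP; that allowance is the span's longer side: a step can lie beyond the nearer end of the span and within the allowance; without the median added the miss is 3.9 kcal/mol; this step is itself among the 163 steps counted.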